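First thought on seeing the structures: the forecaster reasoned that the carbon-sulfur double bond to the right of the arrow would be a weak, poorly overlapping link. The step as drawn: `CC(=O)c1ccc([C:3]2=[CH:5][CH:8]=[CH:1][CH2:2][S:7]2)cc1>>CC(=O)c1ccc([C:3](/[CH:5]=[CH:8]\[CH:1]=[CH2:2])=[S:7])cc1`.

As drawn, from left to right, this step is a six-electron ring opening of a 2H-thiopyran, in which the bond from sulfur to the saturated ring carbon breaks, to an open-chain thiocarbonyl compound with a cis middle double bond.

Reading the drawing first. The reactant is a six-membered ring of five carbons and one sulfur. An aryl ring hangs on one ring carbon, and that aryl ring has an acetyl group para to the attachment point. In labels: C3 carries the aryl ring, S7 links C3 to the saturated carbon C2, and the ring runs on from C3 through C5, C8 and C1 back to C2. The one bond that breaks is S7-C2. The drawing also shows S7-C3, C2-C1 and C8-C5 each rising to a double bond, while C1-C8 and C5-C3 each drop to a single bond.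

Back to the forecast. The forecaster argued that this weak new double bond would be a poor trade for the bonds it replaces. It reasoned that the open product should sit above the cyclic isomer. The aryl ring on C3 was thought to temper that penalty through conjugation without reversing it. The forecaster inferred that an uphill product should mean a late transition state with S7-C2 already largely broken. S7-C2 should be strongly stretched at that point and held mainly by residual overlap. The forecaster reasoned that the barrier should stand clearly above that of the oxygen analogue, since the sulfur opening should cost more and sulfur lone pairs should overlap less well with the developing carbon p orbital.

Now the calculation. The saddle point has a single imaginary frequency of 280i cm-1, and the path has a single stage.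

What does the bond that must go look like? The optimised structures have S7-C2 at 1.83 Å at the reactant end of the path and S7-C2 at 2.62 Å at the transition state. The forecast of 2.40 Å for S7-C2 proved 0.22 Å too short.

Next, how far the bonding has moved over the ring. By bond order is meant the Wiberg bond order in the IAO basis, by charge the IAO charge. The breaking bond shows a bond order of 0.30 for S7-C2 at the transition state, and S7-C2 has covered 75% of the way to its product bond order. Three other ring bonds carry a bond order of 1.50 for S7-C3, a bond order of 1.58 for C2-C1 and a bond order of 1.50 for C8-C5. The remaining two carry a bond order of 1.31 for C1-C8 and a bond order of 1.30 for C5-C3. The blind forecast that the transition state would be late holds: the transition state is late.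

What about the charges on the two atoms of the breaking bond? The path begins with 0.16 e on S7 at the reactant end of the path and -0.32 e on C2. Next come -0.07 e on S7 at the transition state and -0.21 e on C2.

Last question: how high is all this? Unless something else is named, barriers are counted from the reactant at its lowest located minimum and given in electronic energy with zero-point energy, in the gas phase, at B3LYP-D3(BJ)/def2-SVP. For the whole step the calculation gives a reaction energy of 15.1 kcal/mol between the reactant and the product, each at its lowest located minimum, in electronic energy with zero-point energy at B3LYP-D3(BJ)/def2-SVP in the gas phase. The climb to the saddle point comes out as a barrier of 25.5 kcal/mol above the reactant at its lowest located minimum, in electronic energy with zero-point energy at B3LYP-D3(BJ)/def2-SVP in the gas phase. The blind forecast of 27.0 kcal/mol for the barrier in electronic energy with zero-point energy above the reactant at its lowest located minimum at B3LYP-D3(BJ)/def2-SVP in the gas phase proved 1.5 kcal/mol too high, which counts as a hit. On the same geometries the more reliable ωB97M-V/def2-TZVP puts this step's barrier 7.0 kcal/mol higher than B3LYP-D3(BJ)/def2-SVP does. ωB97M-V/def2-TZVP also gives this step a reaction energy of +19.3 kcal/mol with zero-point energy.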